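`CO/[CH:5]=[CH:1]/COC/[CH:4]=[CH:7]/[CH:3]=[CH2:2]`

A: Start with the bonds. C2-C5 forms and C4-C1 forms. Within the diene part, C2-C3 drops to a single bond, C7-C4 drops to a single bond, and C3-C7 rises to a double bond. In the enol ether part, C5-C1 drops to a single bond.

B: All of that inside a single molecule?

A: Yes. The reactant `[CH2:2]=[CH:3]/[CH:7]=[CH:4]/COC/[CH:1]=[CH:5]/OC` carries both parts, joined by a chain of a methylene, an oxygen and another methylene. C4 is the inner end of the diene and holds one end of that chain; C1 holds the other end. C5 bears the methoxy group, and C2 is the free methylene end.

B: So closing C4-C1 makes a ring through the chain as well.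

A: Right. The product `CO[C@@H:5]1[CH2:2][CH:3]=[CH:7][C@@H:4]2COC[C@H:1]21` has a six-membered carbocycle fused to a five-membered ring that contains the oxygen, and C4 and C1 are the shared atoms. The saddle point located for this step is the trans one.

B: Then the question is how high that saddle point stands, and how the answer depends on the level named with it. Where was the geometry found?

A: On that point, what follows is electronic energy at B3LYP-D3(BJ)/def2-SVP in the gas phase wherever nothing else is named, with each barrier counted from the reactant at its lowest located minimum. For the climb itself, the optimised structures yield a barrier of 29.0 kcal/mol in electronic energy above the reactant at its lowest located minimum at B3LYP-D3(BJ)/def2-SVP in the gas phase.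

B: And what lies on the product side?

A: The same calculation has a reaction energy in electronic energy between the separate, relaxed molecules of the two sides at B3LYP-D3(BJ)/def2-SVP in the gas phase that comes to -28.9 kcal/mol.

B: Now keep these structures and change the level. What comes out with the same name and basis set, but minus the correction term in the name?

A: The single points return a barrier of 35.9 kcal/mol in electronic energy above the reactant at its lowest located minimum at B3LYP/def2-SVP//B3LYP-D3(BJ)/def2-SVP in the gas phase. As a shift, set against B3LYP-D3(BJ)/def2-SVP, B3LYP/def2-SVP//B3LYP-D3(BJ)/def2-SVP raises the barrier, counted from the reactant at its lowest located minimum, by 6.8 kcal/mol, both in electronic energy in the gas phase.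

B: Next, the other basis set under that name?

A: There one finds a barrier of 35.0 kcal/mol in electronic energy above the reactant at its lowest located minimum at B3LYP/6-31G(d)//B3LYP-D3(BJ)/def2-SVP in the gas phase. Here, set against B3LYP-D3(BJ)/def2-SVP, B3LYP/6-31G(d)//B3LYP-D3(BJ)/def2-SVP raises the barrier, counted from the reactant at its lowest located minimum, by 5.9 kcal/mol, both in electronic energy in the gas phase.

B: Two levels remain, both with another basis set again. What does the first of them say?

A: It comes to a barrier of 27.5 kcal/mol in electronic energy above the reactant at its lowest located minimum at PBE0-D3(BJ)/def2-TZVP//B3LYP-D3(BJ)/def2-SVP in the gas phase, and the product side is a reaction energy in electronic energy between the separate, relaxed molecules of the two sides at PBE0-D3(BJ)/def2-TZVP//B3LYP-D3(BJ)/def2-SVP in the gas phase that comes to -35.8 kcal/mol. For the shift, set against B3LYP-D3(BJ)/def2-SVP, PBE0-D3(BJ)/def2-TZVP//B3LYP-D3(BJ)/def2-SVP lowers the barrier, counted from the reactant at its lowest located minimum, by 1.5 kcal/mol, both in electronic energy in the gas phase.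

B: And the remaining one?

A: Its result is a barrier of 33.2 kcal/mol in electronic energy above the reactant at its lowest located minimum at ωB97M-V/def2-TZVP//B3LYP-D3(BJ)/def2-SVP in the gas phase. In terms of the shift, set against B3LYP-D3(BJ)/def2-SVP, ωB97M-V/def2-TZVP//B3LYP-D3(BJ)/def2-SVP raises the barrier, counted from the reactant at its lowest located minimum, by 4.2 kcal/mol, both in electronic energy in the gas phase.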